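The reactant `N#C[C@@H:8]([NH2:5])[CH2:4]CO` has one carbon, C8, that carries four different things: the hydrogen H8, the amino nitrogen N5, a cyano group, and the methylene carbon C4. C4 is the start of a two-carbon chain that ends in a hydroxyl group. With labels the step is `N#C[C@@H:8]([NH2:5])[CH2:4]CO>>OC[CH3:4].[N-]=C=[C+:8][NH2:5]`.

What has to happen can be read from the two sides of the arrow. C8-C4 breaks, C8-H8 breaks, and C4-H8 forms. The chain leaves with H8 as `[CH3:4]CO`, and C8 stays with only the amino group and the cyano group, drawn as `[N-]=C=[C+:8][NH2:5]`. C8, C4 and H8 are the reacting atoms, and they make a ring of three atoms at the transition state.

What would one expect from the structures alone? The forecaster pictured the step as the reverse of an insertion of a two-coordinate carbon into a bond between carbon and hydrogen. It reasoned that in such an insertion the hydrogen would be pulled over first and that the carbon-carbon bond would close afterwards. Run in the forward direction, the carbon-carbon bond should therefore loosen first, and the hydrogen should cross in the later part of the path. From this the forecaster expected two recognizable stages through a single saddle point.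

On the height, the forecaster argued that the amino group and the cyano group would stabilize the carbon left behind, but that cutting a carbon-carbon bond should still be very costly. It assumed that the reverse insertion would cost little, so that the transition state should lie close to the products and be late.

Two conventions are needed for the walk along the path. On energies, energies are given in electronic energy at B3LYP-D3(BJ)/def2-SVP in the gas phase, unless something else is named, and a barrier is counted from the minimum at the reactant end of the path. On bonds, by bond order is meant the Wiberg bond order in the IAO basis.

Where do the three reacting atoms stand at the reactant end of the stretch? The thing to look at is the distance from H8 to C4 beside the two bonds at C8: at 2% of the stretch of the path in which the bonds change the electronic energy at B3LYP-D3(BJ)/def2-SVP in the gas phase is 27.4 kcal/mol above the minimum at the reactant end of the path, with C4-H8 at 2.40 Å (bond order 0.00), C8-H8 at 1.11 Å (0.92), C8-C4 at 2.00 Å (0.78).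

How high is the top of the path? The calculation gives a 69.3 kcal/mol barrier in electronic energy above the minimum at the reactant end of the path at B3LYP-D3(BJ)/def2-SVP in the gas phase. On the same geometries the second level gives a 77.5 kcal/mol barrier in electronic energy above the minimum at the reactant end of the path at ωB97M-V/def2-TZVP//B3LYP-D3(BJ)/def2-SVP in the gas phase. On the height, the blind forecast of 72.0 kcal/mol for the barrier in electronic energy above the minimum at the reactant end of the path at B3LYP-D3(BJ)/def2-SVP in the gas phase came out 2.7 kcal/mol too high.

Where along the stretch is that top? The calculation finds that the transition state lies at 42% of the stretch of the path in which the bonds change. On its position, the blind forecast that the transition state would be late does not hold: judged by how far the bond changes have come, the transition state is central.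

Do the bonds at C8 change one by one? The calculation finds that C8-C4 is half changed at 39% of the stretch of the path in which the bonds change, while C8-H8 is half changed at 47% of that stretch. At the saddle point itself, at the transition state, C8-C4 is further along than C8-H8. On the sequence, the blind forecast that C8-C4 would change before C8-H8 along the path has the numbers leaning its way: they put C8-C4 ahead, though not by enough on every measure for a firm call.

How many stages does the path have? On the shape, the forecast that the path would run in two stages does not hold: along the path the bonds change in one stage.

What remains is the product end, where the question is what holds H8 and how distant C4 is from C8: at 98% of the stretch of the path in which the bonds change the electronic energy at B3LYP-D3(BJ)/def2-SVP in the gas phase is 51.2 kcal/mol above the minimum at the reactant end of the path, with C4-H8 at 1.10 Å (bond order 0.90), C8-H8 at 1.99 Å (0.05), C8-C4 at 2.85 Å (0.04).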